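Let's put the structures up and read them slowly: `CS(=O)(=O)[N:3]=[N+:1]=[N-:2].Brc1ccc([C:5]#[CH:9])cc1>>CS(=O)(=O)[n:3]1[n:1][n:2][c:5](-c2ccc(Br)cc2)[cH:9]1`.

On the left, the azide chain runs N3, N1, N2, with N1 in the middle, and N3 carries a methanesulfonyl group through its sulfur. N2 is the open end of the chain. In the alkyne, C5 carries the bromophenyl ring, and C9 is the terminal carbon with its hydrogen. On the right, both substituents are still in place: the sulfonyl group on N3 and the bromophenyl ring on C5. The product has a five-membered ring made of N3, N1, N2, C5 and C9. Two bonds form to make that ring: N3-C9 forms and N2-C5 forms.

The step drawn here, read from left to right, is a 1,3-dipolar cycloaddition of an azide to an alkyne.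

We have one saddle point for this step, and we want to see what several levels make of it. The saddle point and the minima on both sides were optimised at B3LYP-D3(BJ)/def2-SVP, and each other level is a single point on those same geometries. So we have three questions for the board. What does each other level do to the barrier? How high is the barrier at each level? And what reaction energy does each level give for the whole step?

We fix the convention now: barriers are counted from the separated molecules; unless something else is named they are given in electronic energy, in the gas phase, at B3LYP-D3(BJ)/def2-SVP.

We take the shifts first, beginning with the level that keeps the same name but carries no dispersion term. Set against B3LYP-D3(BJ)/def2-SVP, B3LYP/def2-SVP//B3LYP-D3(BJ)/def2-SVP raises the barrier, counted from the separated molecules, by 6.3 kcal/mol, both in electronic energy in the gas phase.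

Now we turn to the second single point, which uses a different name altogether. Set against B3LYP-D3(BJ)/def2-SVP, ωB97X-D/def2-SVP//B3LYP-D3(BJ)/def2-SVP raises the barrier, counted from the separated molecules, by 4.4 kcal/mol, both in electronic energy in the gas phase.

With both shifts on the board, we can write down the barriers themselves. With the saddle point and the minima on both sides kept as optimised at B3LYP-D3(BJ)/def2-SVP, the barrier in electronic energy above the separated molecules in the gas phase comes to 14.9 kcal/mol at B3LYP-D3(BJ)/def2-SVP, 21.2 kcal/mol at B3LYP/def2-SVP and 19.3 kcal/mol at ωB97X-D/def2-SVP.

The last question takes us from the reactants as drawn all the way to the ring product. For the geometry's own level, the calculation has a -68.5 kcal/mol reaction energy in electronic energy between the separate, relaxed molecules of the two sides at B3LYP-D3(BJ)/def2-SVP in the gas phase. The first single point comes out at a -62.2 kcal/mol reaction energy in electronic energy between the separate, relaxed molecules of the two sides at B3LYP/def2-SVP//B3LYP-D3(BJ)/def2-SVP in the gas phase. The second single point gives a -75.0 kcal/mol reaction energy in electronic energy between the separate, relaxed molecules of the two sides at ωB97X-D/def2-SVP//B3LYP-D3(BJ)/def2-SVP in the gas phase. Outside that comparison, ωB97M-V/def2-TZVP, which benchmarks usually find more accurate, gives this step a barrier of 20.9 kcal/mol and a reaction energy of -66.7 kcal/mol on the same geometries.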